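In `CO[CH:1]=[CH2:9].C[CH2:3][CH2:2][OH:5]>>[O:5]=[CH2:2].CO[CH:1]([CH3:9])[CH2:3]C`, the bonds to be made are H5-C9 and C3-C1, and the bonds to be broken are O5-H5 and C2-C3. The steps of its class are taken from two public data sets and computed anew: those in which the same pattern of bonds between the same elements forms, breaks and changes in order.

What are the two molecules? One, `C=COC`, is methoxyethene, a methyl ether whose oxygen carries a vinyl group. The other, `CCCO`, is propanol, an unbranched alcohol that ends in a hydroxyl group.

What sits at the reacting atoms? C1 and C9 are the two carbons of the double bond of the ether. C1 bears the methoxy oxygen and one hydrogen, and C9 is a terminal methylene with two hydrogens. In the alcohol, O5 bears H5 and is bound to C2. C2 is a methylene with two hydrogens, and it is joined to C3, a methylene that bears the terminal methyl group.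

What happens on the side of the alcohol? O5-H5 breaks, and C2-C3 breaks. C2-O5 rises to a double bond.

What happens on the side of the ether? C1-C9 drops to a single bond. H5-C9 forms at one end of that bond, and C3-C1 forms at the other.

Which atoms make up the ring at the saddle point? The reacting atoms O5, C2, C3, C1, C9 and H5 form a ring of six atoms there.

What is new on the product side? One product is formaldehyde, `C=O`, with its carbon-oxygen double bond. The other, `C[CH2:3][CH:1]([CH3:9])OC`, is an ether in which C1 now bears an ethyl group and C9 is a methyl group.

Counted from the separated molecules: electronic energies, gas phase, geometries from B3LYP-D3(BJ)/def2-SVP throughout. 79.0 kcal/mol at B3LYP/def2-SVP, 72.2 kcal/mol at B3LYP-D3(BJ)/def2-SVP: this step's barrier moves by -6.8 kcal/mol between the two. In its class, 68 steps computed alike, the same change comes to -6.6 kcal/mol in the median and to between -8.1 kcal/mol and -5.6 kcal/mol in eight of ten: this step lies inside that span. Add the class's median to a barrier at B3LYP/def2-SVP: in eight of ten or more of these steps the sum lay within 1.5 kcal/mol of the barrier at B3LYP-D3(BJ)/def2-SVP; on a next step of the class allow for as much. This step's own sum, 72.4 kcal/mol, misses its barrier at B3LYP-D3(BJ)/def2-SVP by 0.2 kcal/mol: within the allowance; with nothing added the two barriers lie 6.8 kcal/mol apart; this step is one of the 68 steps counted.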